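`Cc1ccc([C:4](/[CH:3]=[C:5](/C)[O:1][C:2](C)=O)=[O:7])cc1`

A: C5 carries a methyl group and the oxygen O1, and O1 carries the acetyl group whose carbonyl carbon is C2. C4 carries an aryl ring with a methyl group on it, and also the ketone oxygen O7. C3 stands between C4 and C5 and bears one hydrogen.

B: And the step itself?

A: Drawn out, it runs `Cc1ccc([C:4](/[CH:3]=[C:5](/C)[O:1][C:2](C)=O)=[O:7])cc1>>Cc1ccc(/[C:4](=[CH:3]/[C:5](C)=[O:1])[O:7][C:2](C)=O)cc1`. The step drawn here, read from left to right, is a 1,5-shift of an acyl group between the two oxygens of an enol ester of a 1,3-dicarbonyl compound.

B: Which bonds change as drawn?

A: O7-C2 forms and O1-C2 breaks, so the acetyl group moves from O1 to O7. C4-C3 rises to a double bond and C5-O1 rises to a double bond. O7-C4 drops to a single bond and C3-C5 drops to a single bond.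

B: What would one expect from the structures alone?

A: The forecaster pictured an addition and elimination at the ester carbonyl. It reasoned that O7 would attack C2 before O1 would let go, so O7-C2 should run ahead of O1-C2. The forecaster concluded that no intermediate would form and that a single saddle would carry the path.

B: And the position of that saddle?

A: The forecaster judged that the two ends would lie close in energy. It inferred that the transition state should fall roughly midway between them.

B: The barrier?

A: The forecaster reasoned that a strong ester carbon-oxygen bond would have to break in the gas phase. It assumed that no base or solvent would assist. The forecaster argued that the new bond would compensate for that cost only as it formed.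

B: Then on to the path. What are the conventions?

A: For what comes next, energies are given in electronic energy at B3LYP-D3(BJ)/def2-SVP in the gas phase, unless something else is named, and a barrier is counted from the minimum at the reactant end of the path. The bond orders are of Wiberg's kind, in the IAO basis.

B: Let us look at C2 and its bonds to O1 and O7.

A: At 51% of the stretch of the path in which the bonds change the electronic energy at B3LYP-D3(BJ)/def2-SVP in the gas phase is 11.5 kcal/mol above the minimum at the reactant end of the path, with O7-C2 at 1.79 Å (bond order 0.41), O1-C2 at 1.67 Å (0.56).

B: Where does the transition state lie?

A: The transition state lies at 56% of the stretch of the path in which the bonds change. The blind forecast that the transition state would be central holds: judged by how far the bond changes have come, the transition state is central.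

B: How high is it?

A: The calculation gives a barrier in electronic energy above the minimum at the reactant end of the path at B3LYP-D3(BJ)/def2-SVP in the gas phase that comes to 11.8 kcal/mol. Alongside it stands a barrier in electronic energy above the minimum at the reactant end of the path at ωB97M-V/def2-TZVP//B3LYP-D3(BJ)/def2-SVP in the gas phase that comes to 13.6 kcal/mol. On the height, the blind forecast of 28.0 kcal/mol for the barrier in electronic energy above the minimum at the reactant end of the path at B3LYP-D3(BJ)/def2-SVP in the gas phase came out 16.2 kcal/mol too high.

B: In what sequence do O7-C2 and O1-C2 change?

A: O7-C2 is half changed at 56% of the stretch of the path in which the bonds change, and O1-C2 is half changed at 55% of that stretch. The blind forecast that O7-C2 would change before O1-C2 along the path does not hold: along the path O1-C2 and O7-C2 change together.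

B: And the shape of the path?

A: The forecast that the path would run in one stage holds: the path runs in one stage.

B: What of C2 with O7 and O1 at the close of the stretch?

A: At 100% of the stretch of the path in which the bonds change the electronic energy at B3LYP-D3(BJ)/def2-SVP in the gas phase is 2.4 kcal/mol above the minimum at the reactant end of the path, with O7-C2 at 1.42 Å (bond order 0.90), O1-C2 at 2.37 Å (0.06). At 100% of that stretch the path is not yet at its end: the energy there lies 2.2 kcal/mol above the minimum at the product end of the path. The step has a reaction energy in electronic energy between the minima at the two ends of the path at B3LYP-D3(BJ)/def2-SVP in the gas phase that comes to 0.2 kcal/mol.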